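`C[C@H]1C[C@H]2[O:4][CH2:6][C@@H:1]12`

Three bonds have to be dealt with in this step: C6-C1 breaks, C6-H6 breaks, and C1-H6 forms. The starting material is `C[C@H]1C[C@H]2[O:4][CH2:6][C@@H:1]12`, a bicycle in which a four-membered carbon ring shares one edge with a four-membered ring that holds the oxygen O4. C6 is the methylene carbon next to O4, and it is tied to the ring-fusion carbon C1. Cutting C6-C1 opens the oxygen-containing ring. H6 leaves C6 and ends up on C1, so C1 becomes an ordinary methylene of the cyclobutane that remains. What is left of C6 hangs on O4 alone, with one hydrogen, and the product is drawn as `C[C@H]1C[C@@H]([O+:4]=[CH-:6])[CH2:1]1`, with a positive formal charge on O4 and a negative one on C6. In that drawing O4-C6 rises to a double bond.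

At the saddle point C1, C6 and H6 make up a three-membered ring, the hydrogen passing from one carbon to its neighbour while the bond between the two carbons is given up; the O4-C6 bond lies outside that ring.

How high is the barrier for such a shift? What does it cost to reach a product drawn with separated charges? And how does the number depend on the level named next to it? A word on conventions comes before any energy: the level is B3LYP-D3(BJ)/def2-SVP in the gas phase and the energies are given in electronic energy, unless something else is named; a barrier is counted from the minimum at the reactant end of the path.

For the climb to the saddle point the calculation gives an 85.4 kcal/mol barrier in electronic energy above the minimum at the reactant end of the path at B3LYP-D3(BJ)/def2-SVP in the gas phase. The product end of the path lies at a reaction energy of 45.5 kcal/mol in electronic energy between the minima at the two ends of the path at B3LYP-D3(BJ)/def2-SVP in the gas phase.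

Next comes the same method with its dispersion term taken away, as a single point. The result is an 86.0 kcal/mol barrier in electronic energy above the minimum at the reactant end of the path at B3LYP/def2-SVP//B3LYP-D3(BJ)/def2-SVP in the gas phase. Put as a difference, at B3LYP-D3(BJ)/def2-SVP, in electronic energy, the D3(BJ) dispersion term moves the barrier, counted from the minimum at the reactant end of the path, by 0.5 kcal/mol, which counts as about the same. The energy of the step is then a reaction energy of 45.3 kcal/mol in electronic energy between the minima at the two ends of the path at B3LYP/def2-SVP//B3LYP-D3(BJ)/def2-SVP in the gas phase.

The remaining level changes both the method and the basis set. Here the computed value is an 86.5 kcal/mol barrier in electronic energy above the minimum at the reactant end of the path at ωB97M-V/def2-TZVP//B3LYP-D3(BJ)/def2-SVP in the gas phase, and the step comes with a reaction energy of 44.9 kcal/mol in electronic energy between the minima at the two ends of the path at ωB97M-V/def2-TZVP//B3LYP-D3(BJ)/def2-SVP in the gas phase. As for the barrier, going from B3LYP-D3(BJ)/def2-SVP to ωB97M-V/def2-TZVP//B3LYP-D3(BJ)/def2-SVP, in electronic energy in the gas phase, raises the barrier, counted from the minimum at the reactant end of the path, by 1.1 kcal/mol.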